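The difluoromethyl member: `FC(F)[N+:7]([B-:8](F)(F)[CH2:9][CH:1]=[CH2:2])=[CH2:4]>>FC(F)[N:7]([B:8](F)F)[CH2:4][CH2:2][CH:1]=[CH2:9]`

The (methoxycarbonyl)methyl member: `COC(=O)C[N+:7]([B-:8](F)(F)[CH2:9][CH:1]=[CH2:2])=[CH2:4]>>COC(=O)C[N:7]([B:8](F)F)[CH2:4][CH2:2][CH:1]=[CH2:9]`

Each of the two reactions drawn here, read from left to right, is a transfer of the allyl group from boron to the imine carbon within the adduct of an allylborane with an imine, over a ring of six, giving an aminoborane.

A single group separates the two structures: the substituent on N7, a difluoromethyl group in the difluoromethyl member and a (methoxycarbonyl)methyl group in the (methoxycarbonyl)methyl member. The rest of the drawing is common to both. In each reactant, N7 bears the positive formal charge and is doubly bonded to the methylene carbon C4. N7 is also singly bonded to B8, which bears the negative formal charge, two fluorines and an allyl group attached through C9. Along that allyl group, C9 is joined to C1, and C1 is doubly bonded to the terminal carbon C2. In the step as drawn, C2-C4 forms and C9-B8 breaks. C1-C9 rises to a double bond, while C2-C1 and N7-C4 each drop to a single bond. The ring of six runs through B8, N7, C4, C2, C1 and C9. The varied group stands outside this ring, on N7. N7 is next to C4 on one side and to B8 on the other, and neither of the bonds that form or break ends on it. Each product is an uncharged aminoborane: N7 carries its varied group, B8 with its two fluorines, and a chain running from C4 through C2 and C1 to a terminal alkene at C9.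

Electronic energy and the gas phase apply to every barrier here; the geometries come from B3LYP-D3(BJ)/def2-SVP for both levels; for either member a barrier is the height above the reactant at its lowest located minimum; a gap is called only where it is larger than 1.0 kcal/mol. Each member's transition state is a boat; the chair paths are not compared here.

The barriers at B3LYP-D3(BJ)/def2-SVP are 5.0 kcal/mol for the difluoromethyl member and 10.6 kcal/mol for the (methoxycarbonyl)methyl member; the gap is 5.6 kcal/mol, and the lower barrier is the difluoromethyl member's.

At B3LYP-D3(BJ)/def2-TZVP the calculation gives 6.1 kcal/mol for the difluoromethyl member and 11.4 kcal/mol for the (methoxycarbonyl)methyl member, a gap of 5.3 kcal/mol with the difluoromethyl member as the lower.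

The difluoromethyl member's barrier moves by +1.1 kcal/mol from B3LYP-D3(BJ)/def2-SVP to B3LYP-D3(BJ)/def2-TZVP, the (methoxycarbonyl)methyl member's by +0.8 kcal/mol; the gap, the (methoxycarbonyl)methyl member's barrier less the difluoromethyl member's, goes from +5.6 kcal/mol to +5.3 kcal/mol: a move of 0.3 kcal/mol.

Among 182 counted pairs that 134 reactions of the class form, 1.4 kcal/mol is the median size of a barrier's move and 0.2 kcal/mol that of a gap's; eight of ten gaps move by 0.5 kcal/mol or less; taken over the 117 pairs whose gap is called at B3LYP-D3(BJ)/def2-SVP: the same order at B3LYP-D3(BJ)/def2-TZVP in 109, the other order in none, too close to call in 8; this pair is one of those counted.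

When a further pair of the class is taken up, the gap at B3LYP-D3(BJ)/def2-TZVP is usually found within 0.5 kcal/mol of the gap at B3LYP-D3(BJ)/def2-SVP; a single barrier is another matter: its median move, 1.4 kcal/mol, is at least twice the gap's, 0.2 kcal/mol; how true either level is lies outside these numbers.

This pair's gap moves by 0.3 kcal/mol, within the allowance of 0.5 kcal/mol; the order of the two holds, with the difluoromethyl member the lower at B3LYP-D3(BJ)/def2-SVP as at B3LYP-D3(BJ)/def2-TZVP.

How often such an estimate holds was counted on some computed cases of the class; for further cases it may hold less often.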